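The bonds stay the same on both sides of the step in `NC(=O)CCn1c(N)nc2c[c:6]([N:4]([C:1](=[O:2])[CH:5]3CCCCC3)[CH3:3])ccc21`, case A, and in `Fc1cc[c:12]([N:8]([CH3:11])[C:13]([c:7]2occ[cH:10]2)=[O:9])cc1-c1nc2ncccc2o1`, case B, and each drawing ends as it began. The step, each time, is a rotation about the bond from carbon to nitrogen of an N-aryl amide. The drawings are alike at the moving part: each amide nitrogen, N4 in case A and N8 in case B, carries a methyl group, C3 or C11, and an aromatic ring, through C6 or C12. Each carbonyl carbon, C1 with O2 and C13 with O9, also carries a ring. The neural network potential OrbMol v2 produced coordinates and energies. The drawings differ in those rings. In case A, C1 reaches a saturated cyclohexane ring through C5, and C6 stands in the benzene part of a benzene ring fused to an imidazole. In case B, C13 reaches an aromatic furan ring through C7, which lies beside the ring oxygen and C10, and C12 stands in a fluorinated benzene ring.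

The side of O2 of case A is held by C3 at the start and by C6 at the end. Barriers count from the first minimum, in gas-phase electronic energy. The rotation meets a barrier of 17.7 kcal/mol for case A. Each barrier comes from one starting conformer only. At the saddle point C1-N4 of case A comes to 1.45 Å; it is 1.37 Å at the start and 1.37 Å at the end. C1-C5 of case A turns as well on the way. The end of case A lies 7.8 kcal/mol above the start. The potential stands in for ωB97M-V in def2-TZVPD.

At the start C11 of case B stands on the side of O9, and at the end C12 does. The rotation passes a saddle point 12.1 kcal/mol above the start for case B. The second minimum of case B sits 2.8 kcal/mol above the first, leaving 9.3 kcal/mol for the reverse step of case B. At the start C13-N8 of case B is 1.37 Å, at the transition state 1.43 Å, at the end 1.37 Å. At the saddle point the torsion O9-C13-N8-C11 of case B comes to 112°; it is about 0° at the start and about 170° at the end. The total of the bond angles around N8 of case B is 356° at the start, about 350° in the transition structure and 360° at the end. At the transition state C11 and C12 of case B straddle the carbonyl plane and lean away from O9. The departure from flat about C13-C7 of case B is about 20° at the start, about 0° at the saddle point and about 20° at the end. A turn about C13-C7 of case B comes with the motion. The group joined through N8-C12 of case B turns as well. A single saddle point was computed in each molecule, and more may exist.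

Read side by side, the rotating amides carry a cyclohexane ring in case A and a furan ring in case B. Case B passes over a barrier 5.6 kcal/mol lower than that of case A. The imidazole of case A bears a chain ending in an amide group, and the benzene ring of case B bears an oxazole fused to a pyridine. The molecules differ in more than the groups next to the axis.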